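In `C1CC1[N+:9]([BH3-:1])=[CH2:5]>>C1CC1[N:9]([BH2:1])[CH3:5]`, H1-C5 has to be made and B1-H1 has to be broken. As drawn, from left to right, this step is a hydride shift from boron to carbon in the Lewis adduct of a borane and an imine. The step starts from the Lewis adduct of the borane and the imine, and the B-N bond stays; the saddle point and the path are computed here for that adduct alone, in the gas phase.

What is the reactant? N9 carries a formal positive charge and has three partners: B1, a carbon of a three-membered ring, and C5, to which it is drawn with a double bond. C5 is a methylene end with two hydrogens. B1 carries a formal negative charge and three hydrogens, H1 among them.

What is the product? It is a neutral molecule in which single bonds join N9 to B1, C5 and the ring carbon. B1 has two hydrogens, and C5 is now a methyl carbon.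

What changes at the reacting atoms? H1 passes from B1 to C5, and C5-N9 drops to a single bond.

The zero of every barrier is the reactant at its lowest located minimum; the geometries are those optimised in the gas phase, and a solvent model enters by single-point energies on them; one level serves throughout, B3LYP-D3(BJ)/def2-SVP, and the energies are electronic. The barrier of this step is 31.1 kcal/mol in the gas phase, 32.1 kcal/mol in a conductor-like polarizable continuum model of toluene: the change of medium shifts the barrier by +1.0 kcal/mol. Across the 108 steps counted in this class, the barrier shifts by a median of +1.4 kcal/mol, in eight of ten steps by +1.0 kcal/mol to +1.8 kcal/mol; this step, itself counted, lies at the lower edge of that span. With a further step of the class in view, the estimate of the barrier in the conductor-like model of toluene is the value in the gas phase plus 1.4 kcal/mol; the margin that goes with the estimate is 0.4 kcal/mol, the farthest that the span runs from its median; that margin is on the change of medium alone. For the step at hand, 31.1 kcal/mol plus 1.4 kcal/mol gives 32.5 kcal/mol; in the conductor-like model of toluene the calculation finds 32.1 kcal/mol, so that 0.4 kcal/mol lies between the two, inside the margin; without the 1.4 kcal/mol of the rule the gap is 1.0 kcal/mol.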